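The question: how high is the barrier of `C[C:9](=[O:5])[C@H:7](c1ccco1)[SiH:6](C)C>>C/[C:9]([O:5][SiH:6](C)C)=[CH:7]/c1ccco1`, and what does its transition state look like? The forecaster could see the structures, the bonds that change, the level and the medium; it could see no number of the calculation.

As drawn, from left to right, this step is a 1,3-shift of a silyl group from carbon to oxygen.

In the drawn reactant C7 carries the furan ring, the dimethylsilyl group and the carbonyl carbon C9, and C9 bears a methyl group and the double-bonded O5. In the drawn product the silicon is bonded to O5, and C7 keeps its furan ring and its hydrogen. Read from the two drawings, Si6-O5 forms and Si6-C7 breaks, while C7-C9 rises to a double bond and C9-O5 drops to a single bond.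

The forecaster pictured one intramolecular movement of the silicon from carbon to oxygen. The forecaster reasoned that the need to bend the silicon-carbon bond toward the oxygen would set the barrier, and it expected the furan ring to ease that cost by taking up negative charge. The forecaster expected both silicon bonds to be partial at the transition state, and it guessed a stretched value for each of them. The forecaster reasoned that bond breaking and bond making would be comparable in progress and that the exothermicity would be moderate, so the transition state should be central.

Now the energies: barriers are counted from the reactant at its lowest located minimum; unless something else is named they are given in free energy (low modes after Grimme, 1 atm), in the gas phase, at B3LYP-D3(BJ)/def2-TZVP//B3LYP-D3(BJ)/def2-SVP. The calculation gives a 30.9 kcal/mol barrier in free energy (low modes after Grimme, 1 atm) above the reactant at its lowest located minimum at B3LYP-D3(BJ)/def2-TZVP//B3LYP-D3(BJ)/def2-SVP in the gas phase. The blind forecast of 29.0 kcal/mol for the barrier in free energy (low modes after Grimme, 1 atm) above the reactant at its lowest located minimum at B3LYP-D3(BJ)/def2-TZVP//B3LYP-D3(BJ)/def2-SVP in the gas phase came out 1.9 kcal/mol too low, which counts as a hit. The step as a whole comes with a reaction energy of -15.3 kcal/mol in free energy (low modes after Grimme, 1 atm) between the separate, relaxed molecules of the two sides at B3LYP-D3(BJ)/def2-TZVP//B3LYP-D3(BJ)/def2-SVP in the gas phase.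

Next, the saddle point itself. It has a single imaginary frequency of 436i cm-1, and the path runs in one stage. Along the breaking bond the optimised structures have an Si6-C7 distance of 1.94 Å at the reactant end of the path, then an Si6-C7 distance of 2.30 Å at the transition state. The forecast of 2.25 Å for Si6-C7 came out 0.05 Å too short, which counts as a hit. For the forming bond the calculation holds an Si6-O5 distance of 1.69 Å at the product end of the path, and an Si6-O5 distance of 2.04 Å at the transition state. The forecast of 1.95 Å for Si6-O5 came out 0.09 Å too short, which counts as a hit. Two shares describe the motion across the saddle point: Si6-O5 makes up 40% of the stretching of the two forming and breaking bonds in the imaginary mode, and Si6-C7 makes up 60% of the stretching of the two forming and breaking bonds in the imaginary mode.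

The electronic picture comes from two further quantities, and the bond orders are of Wiberg's kind, in the IAO basis and the charges are IAO charges, at B3LYP-D3(BJ)/def2-SVP. The silicon bonds carry a bond order of 0.35 for Si6-O5 at the transition state and a bond order of 0.35 for Si6-C7. The carbon and oxygen framework shows a bond order of 1.26 for C7-C9 and a bond order of 1.43 for C9-O5. The silicon carries 0.97 e on Si6 at the reactant end of the path, then 1.07 e on Si6 at the transition state. The oxygen carries -0.42 e on O5 at the reactant end of the path, then -0.50 e on O5 at the transition state.

How far have the bonds come? Si6-O5 has made 44% of its change in bond order, and Si6-C7 has made 55% of its change in bond order. The two forming and breaking bonds have made 50% of their change in bond order on average. The blind forecast that the transition state would be central holds: this is a central transition state.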